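Let us draw this out on the board and take it slowly. On the left we have `C=C[C:7]#[N+:9][O-:6]`. Three atoms stand in a row there: C7, N9 and O6. C7 carries a vinyl group and is drawn with a triple bond to N9; N9 has a formal plus charge, and O6, at the other end of the row, has a formal minus charge. Beside it we put `CCOC(=O)[C:3]#[CH:5]`. Here C3 and C5 share the triple bond; the ethyl ester group sits on C3, and C5 carries a single hydrogen and nothing else.

The step as a whole is `C=C[C:7]#[N+:9][O-:6].CCOC(=O)[C:3]#[CH:5]>>C=C[c:7]1[n:9][o:6][cH:5][c:3]1C(=O)OCC`. The step drawn here, read from left to right, is a 1,3-dipolar cycloaddition of a nitrile oxide to an alkyne.

Now we read the right-hand side with care. The drawn product has a ring of five atoms, and that ring holds one nitrogen and one oxygen side by side. Two bonds form: C7-C3 closes one edge of the ring, and O6-C5 closes the other. So the carbon with the vinyl group ends up joined to the carbon with the ester group, and the oxygen ends up joined to the carbon with the hydrogen.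

We settle our terms now, ahead of the walk along the path. Throughout, energies are given in electronic energy at B3LYP-D3(BJ)/def2-SVP in the gas phase and a barrier is counted from the complex of the two partners, unless something else is named. For the bonds, bond orders are Wiberg bond orders in the IAO basis. The path has a single stage.

We watch two pairs of atoms: C7 with C3, and O6 with C5. Look at these two pairs here: 24% into the stretch of the path in which the bonds change, the electronic energy at B3LYP-D3(BJ)/def2-SVP in the gas phase stands at 16.4 kcal/mol above the complex of the two partners; C7-C3 is 2.33 Å long (bond order 0.20), O6-C5 is 2.23 Å long (0.21).

Where does the transition state lie? The transition state is reached at 28% of the stretch of the path in which the bonds change.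

And how high does it stand? The climb comes out as a barrier of 16.6 kcal/mol above the complex of the two partners, in electronic energy at B3LYP-D3(BJ)/def2-SVP in the gas phase. Beside that stands a barrier of 18.0 kcal/mol above the complex of the two partners, in electronic energy at ωB97M-V/def2-TZVP//B3LYP-D3(BJ)/def2-SVP in the gas phase.

How far have the two forming bonds come there? The two forming bonds have made 20% of their change in bond order at the transition state, on average: by that measure (under 40% early, over 60% late) it is early; where it lies on the way, in per cent of the stretch, is another measure.

We return to C7-C3 and O6-C5 on the other side of the saddle point: 50% into the stretch of the path in which the bonds change, the electronic energy at B3LYP-D3(BJ)/def2-SVP in the gas phase stands at 7.5 kcal/mol above the complex of the two partners; C7-C3 is 2.00 Å long (bond order 0.58), O6-C5 is 1.98 Å long (0.53). From the point at 50% of that stretch the energy has 85.5 kcal/mol yet to fall to the minimum at the product end of the path. The step has a -78.0 kcal/mol reaction energy between the minima at the two ends of the path, in electronic energy at B3LYP-D3(BJ)/def2-SVP in the gas phase.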